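I read the two drawings before anything else. The first reactant is `CC(C)(N)[C:4](=[CH2:3])[CH2:2]N`, the second `N[CH2:2][C:4](OO)=[CH2:3]`. Both have C4 doubly bonded to the methylene carbon C3. Both have C2 next to C4, and C2 bears an amino group and H2. The products are `CC(C)(N)[CH:4]1[CH2:3][CH:2]1N` and `N[C@@H:2]1[CH2:3][C@@H:4]1OO`, each a three-membered ring of C2, C3 and C4.

I list the changes. C2-C3 forms. C2-H2 breaks. C4-H2 forms. C4-C3 drops to a single bond. The reacting atoms make a ring of four at the saddle point.

What differs between the two? Only the group on C4. In one it is the 2-aminopropan-2-yl group, attached through carbon. In the other it is the hydroperoxy group, attached through oxygen. C4 takes up H2, so the changed group sits directly on a reacting atom.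

Now the forecast made from the structures alone. The forecaster pictured C4 as electron-deficient and radical-like at the saddle point. It reasoned that an oxygen lone pair on C4 would stabilise that centre, and that the alkyl group would do so only weakly. The forecaster thought the size of the alkyl group would raise its transition state. It also argued that the hydroperoxy group should weaken the double bond of the reactant. The hydroperoxy member was expected to have the lower barrier by a small gap.

I need energies now, and the convention comes with them: energies are given in electronic energy at B3LYP-D3/TZVP in the gas phase, unless something else is named, and a barrier is counted from the reactant as the data set optimised it on its own. The energies are the RGD1 data set's own, at B3LYP-D3/TZVP; the set assigned each saddle point to its reaction with a trained classifier and reports no path followed from any of them at a DFT level; bond orders and charges are ours, at B3LYP-D3(BJ)/def2-SVP on the data set's geometries.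

On the two barriers, the calculation gives this result: the blind forecast that the hydroperoxy member would have the lower barrier does not hold: the barrier in electronic energy at B3LYP-D3/TZVP in the gas phase (above the reactant as the data set optimised it on its own) for the 2-aminopropan-2-yl member, 63.5 kcal/mol, is lower than that for the hydroperoxy member, 64.6 kcal/mol. Taken from one member to the other, the barrier in electronic energy at B3LYP-D3/TZVP in the gas phase (above the reactant as the data set optimised it on its own) of the hydroperoxy member lies 1.1 kcal/mol above that of the 2-aminopropan-2-yl member.

Next I look at the saddle points, and I fix the terms: charges are IAO charges and bond orders are Wiberg bond orders in the IAO basis, at B3LYP-D3(BJ)/def2-SVP on the data set's geometries. The group stands on C4. I ask about C4-H2 against the ring closure. By the calculation, at the transition state of the 2-aminopropan-2-yl member, C4-H2 is further along than C2-C3, and at the transition state of the hydroperoxy member, C2-C3 is less advanced than C4-H2. Then the bond that gives up H2. Here C2-H2 is further along than C2-C3 at the transition state of the 2-aminopropan-2-yl member, and at the transition state of the hydroperoxy member, C2-C3 is less advanced than C2-H2.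

How far have the bonds come overall? The calculation says that the mean share of their change in bond order that the three forming and breaking bonds have made at the transition state of the hydroperoxy member, 52%, is smaller than that at the transition state of the 2-aminopropan-2-yl member, 58%. On position, the transition state is central in both members.

Then the charge at the substituted carbon. The calculation finds that the charge on C4 at the transition state of the 2-aminopropan-2-yl member, -0.07 e, is more negative than that at the transition state of the hydroperoxy member, 0.11 e. For the other reacting atoms, the two members are about the same in the charge on H2, the charge on C2, the charge on C3 and the synchronicity, all at the transition state.

Now the product side. The calculation finds that the reaction energy in electronic energy at B3LYP-D3/TZVP in the gas phase (between the molecules of the two sides, each as the data set optimised it on its own) for the 2-aminopropan-2-yl member, 5.6 kcal/mol, is lower than that for the hydroperoxy member, 12.0 kcal/mol.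

That leaves the size of the gap: the blind forecast of 3.0 kcal/mol for the gap by which the hydroperoxy member would lie below the other, both barriers taken in electronic energy at B3LYP-D3/TZVP in the gas phase (above the reactant as the data set optimised it on its own), came out 4.1 kcal/mol too large.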